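Across `CC[CH:8]=[N+:3]=[N-:6].CCS(=O)(=O)[C:1]#[N:9]>>CCS(=O)(=O)[C:1]1=[N:9][N:6]=[N:3][C@@H:8]1CC` two bonds form, C8-C1 and N6-N9, and no bond is drawn as breaking. C8-N3 drops to a single bond, and C1-N9 is drawn triple on the left and double on the right. As drawn, from left to right, this step is a 1,3-dipolar cycloaddition of a diazo compound to a nitrile.

What sits on the reacting atoms? Partner A is `CC[CH:8]=[N+:3]=[N-:6]`, which bears N3, N6 and C8, and partner B is `CCS(=O)(=O)[C:1]#[N:9]`, which bears C1 and N9. C8 carries an ethyl group and one hydrogen, and N6 is the end atom of the chain that runs from C8 through N3. C1 carries the ethylsulfonyl group, and N9 is bonded to C1 alone. The product `CC[C@H]1N=NN=C1S(=O)(=O)CC` holds a ring of five atoms. Do the two new bonds come on at an even pace, or does one of them run ahead?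

How close have the joining atoms come at the saddle point? The optimised structure, with a single imaginary frequency of 284i cm-1, has lengths of 2.03 Å for C8-C1 and 2.60 Å for N6-N9 at the transition state. The product has C8-C1 measuring 1.49 Å at the product end of the path and N6-N9 measuring 1.49 Å.

How far has each bond come in electronic terms? Here by bond order is meant the Wiberg bond order in the IAO basis, by charge the IAO charge, at B3LYP-D3(BJ)/def2-SVP. In the calculation, the bond order of N6-N9 at the transition state, 0.16, is smaller than that of C8-C1, 0.39, and at the transition state, N6-N9 is less advanced than C8-C1. C8-C1 has covered 37% of the way to its product bond order at the transition state, and N6-N9 has covered 15% of the way to its product bond order. The two forming bonds have made 26% of their change in bond order on average, and the saddle point is early.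

And the bonds that lose order on the way? The saddle point has a bond order of 1.22 for C8-N3 at the transition state, a bond order of 2.55 for C1-N9 and a bond order of 2.43 for N3-N6.

Which partner gives electrons? Partner A has given up 0.31 e of charge at the transition state, and partner B has taken up 0.31 e of charge at the transition state. Where on partner B does the charge show up? The nitrogen end is one place to look, with N9 with a charge of -0.17 e at the reactant end of the path and N9 with a charge of -0.31 e at the transition state.

The remaining questions concern energy. What follows is electronic energy at ωB97M-V/def2-TZVP on geometries from B3LYP-D3(BJ)/def2-SVP in the gas phase wherever nothing else is named, with each barrier counted from the complex of the two partners. Which pair of frontier orbitals lies closer? The gap from the HOMO of partner B to the LUMO of partner A at B3LYP-D3(BJ)/def2-SVP, 7.9 eV, is larger than the gap from the HOMO of partner A to the LUMO of partner B at B3LYP-D3(BJ)/def2-SVP, 4.5 eV.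

What does it cost to bend each partner into shape? The electronic distortion energy of partner B at B3LYP-D3(BJ)/def2-SVP in the gas phase, 8.7 kcal/mol, is smaller than that of partner A, 11.2 kcal/mol. Against that cost stands an electronic interaction energy of -25.3 kcal/mol between the two distorted partners at the transition state at B3LYP-D3(BJ)/def2-SVP in the gas phase.

How high is the barrier, then? The calculation gives a barrier of 6.4 kcal/mol in electronic energy above the complex of the two partners at ωB97M-V/def2-TZVP//B3LYP-D3(BJ)/def2-SVP in the gas phase.

Where does the step end? The path closes with a -23.8 kcal/mol reaction energy in electronic energy between the minima at the two ends of the path at ωB97M-V/def2-TZVP//B3LYP-D3(BJ)/def2-SVP in the gas phase.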